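Question: how does the rearrangement `NC[C@@H:3](N)[C:5]#[N:9]>>NC[C@@H:3](N)[N+:9]#[C-:5]` run along its path, where does its transition state lie, and how high is its barrier?

Start with what the drawn structures show. In the reactant `[N:9]#[C:5][C@H:3](N)CN` the stereogenic carbon C3 carries four different things: a hydrogen, an amino group, a methylene group that bears a second amino group, and the cyano group, attached through its carbon C5. The cyano nitrogen N9 is bonded to C5 alone. In the product `[C-:5]#[N+:9][C@H:3](N)CN` the same two-atom unit is turned round, so that N9 now sits on C3 with a formal positive charge and C5 is the terminal atom with a formal negative charge. Two bonds change. C3-C5 breaks. C3-N9 forms. No other molecule takes part, and the reacting atoms C3, C5 and N9 make up a ring of three atoms at the transition state.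

What would one expect from the structures alone? The forecaster pictured C3 bridging the cyano unit as a carbon with incipient positive character. It reasoned that the amino group on C3 should ease the shift by lending its lone pair, and that the remote amino group would count for little. The forecaster judged that giving up a strong carbon-carbon bond against an incompletely made replacement should still be costly, so the barrier was expected to stay high. The forecaster held that the product is less stable than the reactant, and it reasoned that the transition state should therefore be late. The breaking of the old bond was expected to run before the making of the new one. The forecaster thought that C3 would slide continuously across with no intermediate, so the path should run in one stage.

Now follow the path from the reactant end. Two conventions are needed. For the energies, the level is B3LYP-D3(BJ)/def2-SVP in the gas phase and the energies are given in electronic energy, unless something else is named; a barrier is counted from the minimum at the reactant end of the path. For the bonds, by bond order is meant the Wiberg bond order in the IAO basis.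

The thing to look at on the way up is how C3 stands to each of the two atoms of the cyano unit: at 25% of the stretch of the path in which the bonds change the electronic energy at B3LYP-D3(BJ)/def2-SVP in the gas phase is 44.5 kcal/mol above the minimum at the reactant end of the path, with C3-N9 at 2.36 Å (bond order 0.11), C3-C5 at 1.89 Å (0.58). Where is the top of the path? The calculation places it as follows: the transition state lies at 46% of the stretch of the path in which the bonds change. On that position, the blind forecast that the transition state would be late does not hold: judged by how far the bond changes have come, the transition state is central.

The height of the top comes next. The calculation gives a barrier of 49.9 kcal/mol in electronic energy above the minimum at the reactant end of the path at B3LYP-D3(BJ)/def2-SVP in the gas phase. On the same geometries it gives a barrier of 48.0 kcal/mol in electronic energy above the minimum at the reactant end of the path at ωB97M-V/def2-TZVP//B3LYP-D3(BJ)/def2-SVP in the gas phase. On the height, the blind forecast of 52.0 kcal/mol for the barrier in electronic energy above the minimum at the reactant end of the path at B3LYP-D3(BJ)/def2-SVP in the gas phase came out 2.1 kcal/mol too high.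

Beyond the top, look at the same two distances again close to the product end, where at 98% of the stretch of the path in which the bonds change the electronic energy at B3LYP-D3(BJ)/def2-SVP in the gas phase is 27.5 kcal/mol above the minimum at the reactant end of the path, with C3-N9 at 1.54 Å (bond order 0.84), C3-C5 at 2.46 Å (0.04).

Do the two bonds change one after the other? On the sequence, the blind forecast that C3-C5 would change before C3-N9 along the path holds: along the path C3-C5 changes before C3-N9. On the number of stages, the forecast that the path would run in one stage holds: along the path the bonds change in one stage.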